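A: Here is the step as drawn: `CCC[CH2:4][S:1][S@:3](C(C)(C)C)=[O:2]>>CCC[CH:4]=[S:1].CC(C)(C)[S:3][OH:2]`. The forecaster pictured O2 on S3 reaching back to H4 on C4 in a single cyclic event.

B: Walk me through the connections.

A: H4 is bonded to C4, C4 to S1, S1 to S3, and S3 carries O2 and the tert-butyl group. H4-O2 forms, while H4-C4 and S1-S3 break. C4-S1 rises to a double bond and S3-O2 drops to a single bond. Those five atoms, C4, S1, S3, O2 and H4, make up the ring at the transition state.

B: What is the step called?

A: The step drawn here, read from left to right, is a syn elimination of a thiosulfinate over five centres, giving a thiocarbonyl compound and a sulfenic acid.

B: What should make it easy?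

A: The forecaster reasoned that S1-S3 would be cheap to stretch because a sulfur-sulfur bond should be long and weak. It expected the hydrogen on C4 to be reasonably acidic next to S1. It also thought the tert-butyl group on S3 would favour fragmentation.

B: And what should pull the other way?

A: The forecaster thought the new carbon-sulfur pi bond would be weak. It expected the thiocarbonyl product to bring limited stabilisation. It reasoned that the gain from fragmentation would only partly offset an ordered cyclic transition state. From that balance it guessed a figure for the barrier.

B: What about the geometry?

A: The forecaster expected H4 to stand roughly midway between C4 and O2. It expected S1-S3 to be stretched beyond its resting length and still unbroken. It guessed a figure for each of those two distances. The forecaster reasoned that the transition state would be central because bond making and breaking should be simultaneous and the energy change should be mildly favourable.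

B: Now the calculation. How high is the pass?

A: Unless something else is named, an energy here is a free energy (low modes after Grimme, 1 atm) at ωB97M-V/def2-TZVP on geometries from B3LYP-D3(BJ)/def2-SVP in the gas phase and a barrier is counted from the reactant at its lowest located minimum. Keeping the structures of the saddle point and of the minima on both sides as B3LYP-D3(BJ)/def2-SVP gave them, the barrier in free energy (low modes after Grimme, 1 atm) above the reactant at its lowest located minimum in the gas phase is 14.0 kcal/mol at B3LYP-D3(BJ)/def2-SVP, 17.7 kcal/mol at M06-2X/6-311+G(d,p), 22.6 kcal/mol at M06-2X/def2-TZVP, 25.0 kcal/mol at ωB97X-D/def2-TZVP and 24.6 kcal/mol at ωB97M-V/def2-TZVP. The blind forecast of 30.0 kcal/mol for the barrier in free energy (low modes after Grimme, 1 atm) above the reactant at its lowest located minimum at ωB97M-V/def2-TZVP//B3LYP-D3(BJ)/def2-SVP in the gas phase was 5.4 kcal/mol too high.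

B: What about the two sides as separate molecules?

A: Between them the calculation has a 5.8 kcal/mol reaction energy in free energy (low modes after Grimme, 1 atm) between the separate, relaxed molecules of the two sides at ωB97M-V/def2-TZVP//B3LYP-D3(BJ)/def2-SVP in the gas phase. That is uphill, so the forecaster's guess of a mildly favourable energy change does not hold at this level.

B: Is the structure a true saddle point?

A: The optimised structure has a single imaginary frequency of 1303i cm-1. Of the stretching of the three forming and breaking bonds in the imaginary mode, H4-C4 makes up 53%. Of the stretching of the three forming and breaking bonds in the imaginary mode, S1-S3 makes up 0%.

B: Take the distances one at a time, starting with the bond that forms.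

A: The path carries H4-O2 at 0.98 Å at the product end of the path and H4-O2 at 1.20 Å at the transition state. The forecast of 1.28 Å for H4-O2 was 0.08 Å too long, which counts as a hit.

B: And the bond to sulfur that breaks?

A: Here the path shows S1-S3 at 2.25 Å at the reactant end of the path and S1-S3 at 2.60 Å at the transition state. The forecast of 2.55 Å for S1-S3 was 0.05 Å too short, which counts as a hit.

B: What about the carbon end of the hydrogen transfer?

A: That stretch runs through H4-C4 at 1.11 Å at the reactant end of the path and H4-C4 at 1.40 Å at the transition state.

B: What do the electrons do at S3 and O2?

A: Bond orders are Wiberg bond orders in the IAO basis and charges are IAO charges, at B3LYP-D3(BJ)/def2-SVP. For S3 the path has S3 with a charge of 0.90 e at the reactant end of the path and S3 with a charge of 0.62 e at the transition state. For O2 it has O2 with a charge of -0.79 e at the reactant end of the path and O2 with a charge of -0.64 e at the transition state.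

B: How far have the three bonds come at the saddle point?

A: The structure carries H4-O2 with a bond order of 0.48, H4-C4 with a bond order of 0.40 and S1-S3 with a bond order of 0.41. H4-C4 and H4-O2 are about equally far along at the transition state. On average the three forming and breaking bonds stand at 55% of their change in bond order at the transition state. The blind forecast that the transition state would be central holds: the transition state is central.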